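`[Rh+2:4]<-1<-2<-3<-4([O:1]C(C)=[O:5])(<-[c]5([c-]1([c]4([c]3([c]52C)C)C)C)C)<-[n:2]1c(-c2[cH:6]oc(n2)C)nc(Nc2c(F)ccc(Cl)c2)cc1C`

The organic partner is a pyrimidine held on Rh4 through its ring nitrogen N2, and you asked what becomes of H6, the hydrogen on C6 of the oxazole attached to the ring carbon beside N2. That pyrimidine also carries a methyl group and an amino link to a phenyl ring bearing fluorine and chlorine. Here is the step: `[Rh+2:4]<-1<-2<-3<-4([O:1]C(C)=[O:5])(<-[c]5([c-]1([c]4([c]3([c]52C)C)C)C)C)<-[n:2]1c(-c2[cH:6]oc(n2)C)nc(Nc2c(F)ccc(Cl)c2)cc1C>>[Rh+2:4]<-1<-2<-3<-45(<-[c]6([c]1(C)[c-]2(C)[c]3([c]46C)C)C)(<-[O:1]=C([OH:5])C)<-[n:2]1c(C)cc(nc1-c1nc(o[c:6]15)C)Nc1cc(ccc1F)Cl`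

In the starting complex Rh4 bears pentamethylcyclopentadienyl and acetate. Its oxygen O1 sits on the metal, and O5 is the free one. The source of coordinates and energies is the neural network potential OrbMol v2. It is not drawn, but at the start C6 is in contact with Rh4. Arrows in the drawing mark atoms through which ligands lend electrons to the metal, and neighbouring carbons with arrows are held side-on as one unit. What happens here is a carbon-hydrogen cleavage at rhodium in which a bound carboxylate takes the hydrogen. As drawn, Rh4-C6 and H6-O5 form, and C6-H6 breaks. In the final form, a five-membered ring runs through Rh4, N2, the pyrimidine carbon, the oxazole carbon and C6, and acetic acid stays on the metal through O1. This is a single step of the cycle, from a complex treated as already formed. Opening the carboxylate chelate comes before this step and is not in the barrier. The system carries one positive charge overall, with no counterion.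

A forecaster was given the drawing, the kind of step and a note on the starting form, and no number. The forecaster reasoned that the electron-rich ring and the pyrimidine nitrogen N2 held C6 beside Rh4 in a pre-organised start, with much of the cost of assembly already paid, and judged that the barrier from this minimum should be modest. The cationic rhodium was taken to polarise C6-H6 while O5 lifted H6 away as a proton in a six-membered arrangement, and the hydrogen beside the ring oxygen of an electron-poor oxazole seemed fairly acidic, which argued for a lower barrier than a simple arene gives. The crowded methylated ring and the strain of closing the five-membered metallacycle seemed to stop it from falling further. The forecaster pictured a fairly early to central saddle point, with the bond from Rh4 to C6 almost formed, C6-H6 clearly stretched and the proton roughly shared between carbon and O5. For the final form, a strong bond from rhodium to the heteroaryl carbon and a chelating ring appeared to make up for the lost anionic acetate bond, and the step was judged slightly downhill.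

Now turn to what the calculation found. Rh4-C6 passes from 2.52 Å at the start to 2.19 Å at the saddle point and to 2.00 Å at the end. The forecast of 2.19 Å for Rh4-C6 at the transition state met the computed value. C6-H6 is 1.08 Å at the start and 1.33 Å in the transition structure. The forecast of 1.33 Å for C6-H6 at the saddle point met the computed value. H6-O5 is 1.28 Å at the saddle and 0.98 Å at the end, and at the saddle point the angle C6-H6-O5 comes to 175°. Rh4-N2 is 2.13 Å at the start, 2.14 Å at the transition state and 2.15 Å at the end, and Rh4-O1 is 2.11 Å in the transition structure, against 2.06 Å at the start and 2.19 Å at the end. At the transition state the angle N2-Rh4-C6 is 78°, at the end 77°, and the angle O1-Rh4-C6 is 95° at the saddle. OrbMol v2 approximates ωB97M-V/def2-TZVPD, and a small network taught at this level on similar steps corrected the electronic energies. Electronic energies hold no zero-point energy, and a hydrogen moves in this step. Numbers mean gas-phase electronic energy, measured from the starting form. This step has a barrier of 9.3 kcal/mol. One starting conformer stands behind the barrier. The forecast of 10.0 kcal/mol for the barrier ended up 0.7 kcal/mol too high. Counted from the start, the final form is 3.6 kcal/mol lower. The final form faces a return barrier of 12.9 kcal/mol. On end minus start the forecaster gave -2.0 kcal/mol, which is 1.6 kcal/mol too high.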